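Which bonds have to be made and broken in `C/[C:9](CC#N)=[S+:6]\[O-:5].c1coc([C:2]#[CH:1])n1>>C[C@:9]1(CC#N)[S:6][O:5][C:2](c2ncco2)=[CH:1]1`, and how high is the barrier to making them?

As drawn, from left to right, this step is a 1,3-dipolar cycloaddition of a sulfine (a thiocarbonyl oxide) to an alkyne.

Two bonds have to be made: C9-C1 and O5-C2. As drawn, no bond breaks outright. C9-S6 drops to a single bond, and C1-C2, a triple bond in the alkyne, is a double bond in the product. S6-O5 is drawn as a single bond on both sides.

Take the sulfine `C/[C:9](CC#N)=[S+:6]\[O-:5]` to begin with. Its carbon, C9, is double-bonded to S6 and carries a methyl group and a cyanomethyl group. S6 bears a formal positive charge. O5 is bonded to S6 alone and bears a formal negative charge. The chain C9, S6, O5 therefore has a carbon at one end and an oxygen at the other, and those two ends are the atoms that take up the new bonds.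

The alkyne `[CH:1]#[C:2]c1ncco1` supplies the other two reacting atoms. C1 is its end carbon and carries one hydrogen. C2 carries the oxazole ring, joined through the ring carbon that stands between the ring oxygen and the ring nitrogen. Neither the oxazole ring nor the cyano group takes part in any bond change.

At the saddle point the reacting atoms form a ring of five atoms.

The product `C[C@@:9]1(CC#N)[CH:1]=[C:2](c2ncco2)[O:5][S:6]1` has a new five-membered ring made up of C9, S6, O5, C2 and C1. C9 is a stereocentre bearing the methyl group, the cyanomethyl group, S6 and C1. C2 bears O5 and the oxazole ring, C1 keeps its hydrogen, and neither S6 nor O5 carries a formal charge.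

Electronic energies in the gas phase, barriers from the separated molecules; both levels on geometries from B3LYP-D3(BJ)/def2-SVP. This step's barrier reads 12.7 kcal/mol at B3LYP-D3(BJ)/def2-SVP and 19.1 kcal/mol at B3LYP-D3(BJ)/def2-TZVP, a move by +6.4 kcal/mol. That move has a median of +8.2 kcal/mol in its class (511 steps computed alike) and runs from +6.9 kcal/mol to +9.8 kcal/mol in eight of ten: this step lies under the lower end of that span. A next step of this class computed alike: its barrier at B3LYP-D3(BJ)/def2-SVP plus the class's median, give or take 1.6 kcal/mol, is what to expect at B3LYP-D3(BJ)/def2-TZVP: it held in eight of ten or more of these steps. For this step the sum is 20.9 kcal/mol and the barrier at B3LYP-D3(BJ)/def2-TZVP 19.1 kcal/mol: 1.8 kcal/mol apart, outside the allowance.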